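What barrier does the step `C[C:2]#[C:7]C.Cl[B:9](Cl)[Cl:1]>>C/[C:2](=[C:7](\C)[Cl:1])[B:9](Cl)Cl` have at each level of theory, once the structures are fixed?

C2-B9 and C7-Cl1 have to form and B9-Cl1 has to break, while C2-C7 is a triple bond on the left and a double bond on the right. Cl1 passes from B9 to C7. The two other chlorines stay on B9, and each of C2 and C7 keeps its methyl group. As drawn, from left to right, this step is a haloboration of an alkyne, boron and the halogen adding to one side over four centres.

The saddle point and the minima on both sides were optimised at B3LYP-D3(BJ)/def2-SVP in the gas phase, and every other level is a single point on those structures. How high is the barrier at the level of the optimisation? What does each other level give for this same saddle point, and what for the whole step? How far does each barrier stand from the starting figure?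

Unless something else is named, an energy here is an electronic energy at B3LYP-D3(BJ)/def2-SVP in the gas phase, and a barrier is counted from the separated molecules. For the step as drawn, the calculation gives a barrier in electronic energy above the separated molecules at B3LYP-D3(BJ)/def2-SVP in the gas phase that comes to 8.2 kcal/mol.

A change of basis set comes next, and the result is a barrier in electronic energy above the separated molecules at B3LYP-D3(BJ)/6-31G(d)//B3LYP-D3(BJ)/def2-SVP in the gas phase that comes to 6.7 kcal/mol. A further functional enters with two basis sets, and its first pairing yields a barrier in electronic energy above the separated molecules at M06-2X/6-311+G(d,p)//B3LYP-D3(BJ)/def2-SVP in the gas phase that comes to 12.3 kcal/mol. Its second pairing yields a barrier in electronic energy above the separated molecules at M06-2X/6-31G(d)//B3LYP-D3(BJ)/def2-SVP in the gas phase that comes to 10.9 kcal/mol. Two further functionals remain, each on the basis set of the starting level. One of them yields a barrier in electronic energy above the separated molecules at PBE0-D3(BJ)/def2-SVP//B3LYP-D3(BJ)/def2-SVP in the gas phase that comes to 5.2 kcal/mol. The other yields a barrier in electronic energy above the separated molecules at ωB97X-D/def2-SVP//B3LYP-D3(BJ)/def2-SVP in the gas phase that comes to 10.4 kcal/mol.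

Now the whole step, from the left side of the drawing to the right, in the same order of levels. It begins with a reaction energy in electronic energy between the separate, relaxed molecules of the two sides at B3LYP-D3(BJ)/def2-SVP in the gas phase that comes to -15.4 kcal/mol. The change of basis set brings a reaction energy in electronic energy between the separate, relaxed molecules of the two sides at B3LYP-D3(BJ)/6-31G(d)//B3LYP-D3(BJ)/def2-SVP in the gas phase that comes to -17.4 kcal/mol. The further functional has a reaction energy in electronic energy between the separate, relaxed molecules of the two sides at M06-2X/6-311+G(d,p)//B3LYP-D3(BJ)/def2-SVP in the gas phase that comes to -12.7 kcal/mol in its first pairing and a reaction energy in electronic energy between the separate, relaxed molecules of the two sides at M06-2X/6-31G(d)//B3LYP-D3(BJ)/def2-SVP in the gas phase that comes to -15.5 kcal/mol in its second. The remaining two functionals yield a reaction energy in electronic energy between the separate, relaxed molecules of the two sides at PBE0-D3(BJ)/def2-SVP//B3LYP-D3(BJ)/def2-SVP in the gas phase that comes to -18.2 kcal/mol and a reaction energy in electronic energy between the separate, relaxed molecules of the two sides at ωB97X-D/def2-SVP//B3LYP-D3(BJ)/def2-SVP in the gas phase that comes to -15.4 kcal/mol.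

What remains is the distance of each barrier from the starting figure, in the same order once again. For the change of basis set, going from B3LYP-D3(BJ)/def2-SVP to B3LYP-D3(BJ)/6-31G(d)//B3LYP-D3(BJ)/def2-SVP, in electronic energy in the gas phase, lowers the barrier, counted from the separated molecules, by 1.5 kcal/mol. With the further functional, going from B3LYP-D3(BJ)/def2-SVP to M06-2X/6-311+G(d,p)//B3LYP-D3(BJ)/def2-SVP, in electronic energy in the gas phase, raises the barrier, counted from the separated molecules, by 4.1 kcal/mol. In its second pairing, going from B3LYP-D3(BJ)/def2-SVP to M06-2X/6-31G(d)//B3LYP-D3(BJ)/def2-SVP, in electronic energy in the gas phase, raises the barrier, counted from the separated molecules, by 2.7 kcal/mol. Of the remaining two functionals, the one gives this result: going from B3LYP-D3(BJ)/def2-SVP to PBE0-D3(BJ)/def2-SVP//B3LYP-D3(BJ)/def2-SVP, in electronic energy in the gas phase, lowers the barrier, counted from the separated molecules, by 3.0 kcal/mol. For the other, going from B3LYP-D3(BJ)/def2-SVP to ωB97X-D/def2-SVP//B3LYP-D3(BJ)/def2-SVP, in electronic energy in the gas phase, raises the barrier, counted from the separated molecules, by 2.2 kcal/mol.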